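`CC1(C)O[C@H]2CC[C:1](=[O:2])[C@@H]1O2.[RuH:6]1<-2<-3<-4<-5<-6(<-[NH2:3]CC[N]1S(=O)(C)=O)<-[cH]1[c]2([cH]3[c]6([cH]4[c]15C)C)C`

Begin with the organic partner, a bicyclic ketone. Its carbonyl carbon C1, double-bonded to O2, belongs to a six-membered ring with one ring oxygen, and that ring shares a bridge with a five-membered ring holding two oxygens and a carbon with two methyl groups. C1 is bonded to a bridgehead carbon on one side and to a methylene group on the other. In the drawing this ketone has no bond to ruthenium: it is a separate molecule beside the metal complex, and its reacting site is the carbonyl group. Here is the whole step, from ketone to secondary alcohol: `CC1(C)O[C@H]2CC[C:1](=[O:2])[C@@H]1O2.[RuH:6]1<-2<-3<-4<-5<-6(<-[NH2:3]CC[N]1S(=O)(C)=O)<-[cH]1[c]2([cH]3[c]6([cH]4[c]15C)C)C>>CC1(C)O[C@H]2CC[C@@H:1]([OH:2])[C@@H]1O2.[Ru:6]<-1<-2<-3<-4<-56(<-[cH]7[c]1(C)[cH]2[c]5(C)[cH]4[c]37C)[NH:3]CC[N]6S(C)(=O)=O`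

The geometries and energies were taken from OrbMol v2, which is a neural network potential. What sits on the metal? In the starting complex Ru6 carries mesitylene and a mesylated ethylenediamine. Ru6 holds the arene through all six ring carbons and the diamine through both nitrogens, in a five-membered ring. H6 sits directly on Ru6, and H3 sits on N3, the nitrogen without the sulfonyl group. Which atoms move? In the drawing C1-H6 and O2-H3 form while Ru6-H6 and N3-H3 break. As drawn, the step is a transfer of two hydrogens, one from ruthenium and one from nitrogen, to a carbonyl group. The drawing also fixes a new stereocentre at C1.

The drawing leaves questions open. How do the partners lie at each end? How far along is each hydrogen at the top of the barrier? Do H6 and H3 travel in one motion, or does H6 go first? And what does the crossing cost?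

Take the two ends first. At the start and at the end the two molecules form one complex. Bond lengths at the start and the end are left out, as too few were checked. Now follow H6. C1-H6 stands at 1.20 Å at the top of the barrier, and at the top of the barrier Ru6-H6 stands at 1.90 Å. Then follow H3. At the top of the barrier O2-H3 is 1.32 Å, while N3-H3 reads 1.18 Å at the top of the barrier. Look next at the two lines of transfer. At the top of the barrier the angle Ru6-H6-C1 comes to 154°, and at the top of the barrier the angle N3-H3-O2 comes to 167°. Two heavy-atom contacts complete the picture. O2-C1 stands at 1.33 Å at the top of the barrier, and at the top of the barrier Ru6-N3 measures 2.09 Å. The hydride still bridges metal and carbon at the saddle point, nearer to carbon, while the proton is on the move. A stop on the way, at an ion pair in which only the hydride has moved, is not ruled out by this method, and it would mean a second saddle point.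

Now turn to the energies. OrbMol v2 aims to copy ωB97M-V/def2-TZVPD; a small network taught at this level on similar steps corrected the electronic energies. Zero-point energy is not part of the electronic energies, while a hydrogen moves in this step. The zero is the starting minimum, in gas-phase electronic energy. The step crosses a saddle point 10.4 kcal/mol above the start. The barrier starts from a single arrangement and conformer of the partners, and a lower one may exist. The end minus the start is -0.2 kcal/mol, too little to call one the lower. This is one step of the cycle, from a complex taken as already formed.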